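Student: In `COC(=O)[C:5]#[N+:6][N-:2]C.C[C:4]#[CH:3]>>COC(=O)[c:5]1[n:6][n:2](C)[c:4](C)[cH:3]1`, C5-C3 and N2-C4 have to be made, but which other bonds change, and what is attached to the atoms involved?

Tutor: Two bonds form: C5-C3 joins the ester-bearing carbon to the hydrogen-bearing alkyne carbon, and N2-C4 joins the methylated nitrogen to the methyl-bearing alkyne carbon. No bond is drawn as breaking.

As drawn, from left to right, this step is a 1,3-dipolar cycloaddition of a nitrile imine to an alkyne.

In `C[N-:2][N+:6]#[C:5]C(=O)OC`, C5 is joined by a triple bond to N6, which bears a formal positive charge, and N6 is singly bonded to N2, which bears a formal negative charge. C5 carries the methyl ester group, and N2 carries a methyl group. The alkyne `[CH:3]#[C:4]C` has a triple bond between C3 and C4; C3 carries a hydrogen, and C4 carries a methyl group. With the product ring written in localised bonds, C5-N6 drops to a double bond, and C3-C4 drops to a double bond. The product `COC(=O)[c:5]1[cH:3][c:4](C)[n:2](C)[n:6]1` is a neutral five-membered ring of C5, N6, N2, C4 and C3, with no formal charges.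

A barrier is counted from the separated molecules; the barriers told here are electronic energies, all at B3LYP-D3(BJ)/def2-SVP; a solvent model enters by single points alone, on the geometries optimised in the gas phase. In the gas phase this step's barrier is 3.7 kcal/mol; in a conductor-like polarizable continuum model of acetonitrile it is 6.0 kcal/mol, and the shift is +2.3 kcal/mol. Taking the 341 counted steps of the class together, this change of medium moves the barrier by +2.1 kcal/mol in the median; +1.3 kcal/mol to +3.1 kcal/mol covers eight of ten steps; this step, itself counted, lies within that span. Should a further step of the class come up, its barrier in the gas phase plus 2.1 kcal/mol stands for the one in the conductor-like model of acetonitrile; the margin that goes with the estimate is 1.0 kcal/mol, the farthest that the span runs from its median; the margin is as wide as the shift scatters in the class and says nothing of a model's accuracy. Taking this step as the case, 3.7 kcal/mol plus 2.1 kcal/mol is 5.8 kcal/mol; in the conductor-like model of acetonitrile the calculation finds 6.0 kcal/mol; the gap, 0.2 kcal/mol, lies inside the margin; had nothing been added, 2.3 kcal/mol would lie between the two.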